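`CC(=O)C1CC[C:8](=[O+:3][O-:5])CC1`

The reacting atoms are C8, O3 and O5, and the step reads `CC(=O)C1CC[C:8](=[O+:3][O-:5])CC1>>CC(=O)C1CC[C:8]2(CC1)[O:3][O:5]2`.

What sits on them? C8 is a ring carbon of a cyclohexane, and an acetyl group stands on the ring carbon opposite it. The chain of two oxygens is attached to the ring through C8 alone, with O3 as its inner atom and O5 as its outer one.

The step drawn here, read from left to right, is a closure of a carbonyl oxide to a dioxirane.

What is the molecule on the left? It is `CC(=O)C1CC[C:8](=[O+:3][O-:5])CC1`, a cyclohexane with the acetyl group on one side and the carbonyl oxide at C8 on the other, joined to C8 through a double bond to O3.

And the molecule on the right? It is `CC(=O)C1CC[C:8]2(CC1)[O:3][O:5]2`, an isomer of the first. Its three-membered ring of one carbon and two oxygens is a dioxirane, spiro-joined to the cyclohexane, and the shared atom is C8.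

Which bonds differ between the two sides? C8-O5 forms and closes the dioxirane ring. C8-O3 drops to a single bond. The drawing shows no bond lost between any pair of atoms.

Where do the formal charges stand? On the left, O3 carries a positive charge and O5 a negative one. On the right, the drawing puts a formal charge on neither oxygen.

Everything here is at B3LYP-D3(BJ)/def2-SVP in the gas phase, the geometries and harmonic frequencies too; both reaction energies are taken between the reactant and the product, each at its lowest located minimum, the reactant side's energy being taken off the product side's; in this class one molecule becomes another. In electronic energy the reaction energy is -20.4 kcal/mol, with zero-point energy -19.9 kcal/mol: this step's correction comes to +0.5 kcal/mol. Zero-point energy is what vibrations hold even at absolute zero, and the correction is its change from the reactant side to the product side; no molecule is gained or lost here, so the correction reflects stiffer or softer vibrations, not more or fewer of them. For the 17,607 computed steps of whatever class in which one molecule becomes another, the largest with 26 non-hydrogen atoms, 0.0 kcal/mol is the median correction, and from -0.9 kcal/mol to +1.9 kcal/mol lie four in five; without a class to go by, the rule by the count of molecules gives the estimate: the electronic reaction energy itself, with a margin of 1.9 kcal/mol. Narrowed to this class (32 counted steps) the median correction is +0.6 kcal/mol and four in five fall between +0.3 kcal/mol and +0.8 kcal/mol; the step told here stands inside that range. Knowing the class sharpens the estimate: add 0.6 kcal/mol to the electronic reaction energy of a further step to reach the one with zero-point energy, margin 0.3 kcal/mol, and at least four in five of the counted corrections lie that near the median; what the margin covers is the correction's spread, not the error of a reaction energy. Worked on this step, the rule by the count of molecules keeps -20.4 kcal/mol; the calculation has -19.9 kcal/mol; the two lie 0.5 kcal/mol apart, inside the count's margin of 1.9 kcal/mol. The class's rule on this step: -20.4 kcal/mol plus 0.6 kcal/mol gives -19.8 kcal/mol, which lies 0.1 kcal/mol from the computed -19.9 kcal/mol, inside the class's margin of 0.3 kcal/mol; on this step the class's rule is the closer of the two.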